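What happens to the atoms of this selenium compound as it rearranges, and how high is the barrier?

Let us start from the reaction as drawn: `C[Se@@:4](=[O:1])[CH2:8]/[CH:6]=[CH:5]/c1ccccc1>>C[Se:4][O:1][C@@H:5](c1ccccc1)[CH:6]=[CH2:8]`. The step drawn here, read from left to right, is a [2,3]-sigmatropic rearrangement of an allylic sulfoxide or selenoxide (the Mislow-Evans type).

Look at the groups on and next to the reacting atoms. Se4 carries a methyl group, a doubly bonded oxygen, O1, and a methylene carbon, C8, and it is drawn as a stereocentre. C8 is joined to C6. C6 carries one hydrogen and is joined by a double bond to C5, which carries one hydrogen and a phenyl group. Across that double bond, the phenyl group and C8 are drawn trans. The chain runs O1, Se4, C8, C6, C5, and its two ends, O1 and C5, share no bond in the reactant.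

Now take the bonds one at a time. C5-O1 forms, a new carbon-oxygen bond. C8-Se4 breaks. C6-C8 rises to a double bond, while C5-C6 drops to a single bond. Se4-O1 also drops to a single bond. At the saddle point, the reacting atoms O1, Se4, C8, C6 and C5 form a ring of five atoms.

What is new in the product is the oxygen bridge between C5 and Se4, with the methyl group still on Se4. C5 now bears the phenyl group, one hydrogen, O1 and C6, and it is the stereocentre as drawn. C8 is now a methylene end, doubly bonded to C6.

Counted from the reactant at its lowest located minimum: electronic energies, gas phase, geometries from B3LYP-D3(BJ)/def2-SVP throughout. 8.3 kcal/mol at B3LYP-D3(BJ)/def2-SVP, 10.7 kcal/mol at B3LYP-D3(BJ)/def2-TZVP: this step's barrier moves by +2.4 kcal/mol between the two. Its class, 99 steps computed alike, has a median of +5.9 kcal/mol for that change, with eight of ten from +2.4 kcal/mol to +7.2 kcal/mol: this step lies at the lower edge of that span. Add the class's median to a barrier at B3LYP-D3(BJ)/def2-SVP: in eight of ten or more of these steps the sum lay within 3.5 kcal/mol of the barrier at B3LYP-D3(BJ)/def2-TZVP; on a next step of the class allow for as much. For this step too the sum came within the allowance: 14.2 kcal/mol, 3.5 kcal/mol from its barrier at B3LYP-D3(BJ)/def2-TZVP; with nothing added the two barriers lie 2.4 kcal/mol apart; this step is itself among the 99 steps counted.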